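Before any energy is asked for, which bonds have to change? The diene `Cl/[CH:8]=[CH:2]/[CH:4]=[CH2:5]` meets the enone `C[C:6]1=[CH:1]CCC1=O`, whose ring as drawn has five atoms. The diene offers its two ends, C5 and C8; the enone offers C1 and C6. Chlorine stands on C8, the methyl group on C6, and C6 is also the carbon next to the carbonyl group. Two pairings are open. In the meta pairing C5-C6 forms and C8-C1 forms. In the ortho pairing C5-C1 forms and C8-C6 forms. In both, C4-C2 rises to a double bond, while C5-C4, C2-C8 and the bond between C1 and C6 each drop to a single bond. Each pairing comes in an endo and an exo shape, which gives four paths, and in each the reacting atoms form a ring of six atoms at the transition state. The endo meta path written out is `Cl/[CH:8]=[CH:2]/[CH:4]=[CH2:5].C[C:6]1=[CH:1]CCC1=O>>C[C@@:6]12C(=O)CC[C@@H:1]1[C@H:8](Cl)[CH:2]=[CH:4][CH2:5]2`.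

What has to be known? How far has each new bond come at each saddle point? How high is each barrier from the common zero? Can the four barriers be told apart?

A word on the measures comes first: the charges are IAO charges and the bond orders are of Wiberg's kind, in the IAO basis, at B3LYP-D3(BJ)/def2-SVP. On the position along the path, the transition state is early in all four paths.

Take the meta pair of paths. For the endo shape, C5-C6 has made 30% of its change in bond order at the transition state of the endo meta path, and C8-C1 has made 43% of its change in bond order. For the exo shape, C5-C6 has made 32% of its change in bond order at the transition state of the exo meta path, and C8-C1 has made 41% of its change in bond order.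

Now the ortho pair, in which the chlorine-bearing C8 has to join the methyl-bearing C6. For the exo shape, C5-C1 has made 47% of its change in bond order at the transition state of the exo ortho path, and C8-C6 has made 25% of its change in bond order. The calculation settles the sequence here: at the transition state of the exo ortho path, C5-C1 is further along than C8-C6. For the endo shape, C5-C1 has made 49% of its change in bond order at the transition state of the endo ortho path, and C8-C6 has made 22% of its change in bond order; again, at the transition state of the endo ortho path, C8-C6 is less advanced than C5-C1.

Does the charge on the reacting carbons tell the pairings apart? The endo meta saddle point carries a charge of -0.13 e on C8 at the transition state of the endo meta path and a charge of -0.04 e on C6. The endo ortho saddle point carries a charge of -0.14 e on C8 at the transition state of the endo ortho path and a charge of -0.04 e on C6.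

The energies need a convention before they mean anything: barriers are counted from the separated molecules; unless something else is named they are given in electronic energy, in the gas phase, at ωB97M-V/def2-TZVP//B3LYP-D3(BJ)/def2-SVP. The endo meta path has a 20.9 kcal/mol barrier in electronic energy above the separated molecules at ωB97M-V/def2-TZVP//B3LYP-D3(BJ)/def2-SVP in the gas phase on the endo meta path. What does the exo shape do within the meta pairing? Computed, the barrier in electronic energy above the separated molecules at ωB97M-V/def2-TZVP//B3LYP-D3(BJ)/def2-SVP in the gas phase on the exo meta path, 22.0 kcal/mol, is higher than that on the endo meta path, 20.9 kcal/mol. And within the ortho pairing? There, the barrier in electronic energy above the separated molecules at ωB97M-V/def2-TZVP//B3LYP-D3(BJ)/def2-SVP in the gas phase on the endo ortho path, 21.1 kcal/mol, is lower than that on the exo ortho path, 22.3 kcal/mol. Across the pairings, the barrier in electronic energy above the separated molecules at ωB97M-V/def2-TZVP//B3LYP-D3(BJ)/def2-SVP in the gas phase on the exo meta path, 22.0 kcal/mol, and that on the endo ortho path, 21.1 kcal/mol, are about the same. The four values span a range of 1.4 kcal/mol between the lowest and the highest value of the barrier in electronic energy above the separated molecules at ωB97M-V/def2-TZVP//B3LYP-D3(BJ)/def2-SVP in the gas phase in the series.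

Do the products differ in energy? The optimised structures of the two sides give this order: in rising order of the reaction energy in electronic energy between the separate, relaxed molecules of the two sides at ωB97M-V/def2-TZVP//B3LYP-D3(BJ)/def2-SVP in the gas phase: the endo meta path, -40.4 kcal/mol, and the exo meta path, -40.4 kcal/mol, about the same; the endo ortho path, -38.5 kcal/mol, and the exo ortho path, -38.1 kcal/mol, about the same.

How much hangs on the level of the energy? With the geometry's own method the endo meta path shows a 14.2 kcal/mol barrier in electronic energy above the separated molecules at B3LYP-D3(BJ)/def2-SVP in the gas phase on the endo meta path. The endo ortho path shows a 13.3 kcal/mol barrier in electronic energy above the separated molecules at B3LYP-D3(BJ)/def2-SVP in the gas phase on the endo ortho path.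

What remains is the pair of endo paths. As to their gap, the barrier in electronic energy above the separated molecules at ωB97M-V/def2-TZVP//B3LYP-D3(BJ)/def2-SVP in the gas phase of the endo ortho path and that of the endo meta path lie 0.2 kcal/mol apart, which counts as about the same. The verdict is stated plainly: the endo meta path and the endo ortho path lie too close to name a winner.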